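`CC[C@@:5]1(c2cccc(C#N)c2)[CH2:6][C:2](=O)[O:9]1>>CC[C:5](c1cccc(C#N)c1)=[CH2:6].O=[C:2]=[O:9]`

`CC[C@@:5]1(C2CC2)[CH2:6][C:2](=O)[O:9]1>>CC[C:5](C1CC1)=[CH2:6].O=[C:2]=[O:9]`

One class holds both reactions shown: taken from left to right as drawn, either one is a loss of carbon dioxide from a beta-lactone ([2+2] cycloreversion to an alkene).

One group is changed from one structure to the other: the 3-cyanophenyl member has a 3-cyanophenyl ring on C5, and the cyclopropyl member has a cyclopropyl ring on that same atom. On the left-hand side of each reaction stands a single molecule, with a four-membered ring made of C5, C6, C2 and O9 and a carbonyl oxygen on C2. On the right-hand side stand two molecules, an alkene and carbon dioxide. Two bonds of the ring are gone on the right-hand side of both reactions: C6-C2 breaks and C5-O9 breaks. No new pair of atoms is joined. The two remaining ring bonds change instead: C6-C5 rises to a double bond, the one in the alkene, and O9-C2 rises to a double bond, the one in carbon dioxide. The changed group stands directly on a reacting atom on both sides. On the left-hand side it is bonded to C5, the ring carbon that also carries O9 and C6. On the right-hand side it is bonded to C5 as one end of the alkene, with C6 as the methylene end. In the 3-cyanophenyl member, the cyano group lies further off, at the meta position of the benzene ring. In the cyclopropyl member, the three-membered ring is joined to C5 through one of its carbons.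

Lower means more negative or less positive, and a lower member is named only where the two differ by more than 1.0 kcal/mol; in the solvent model no structure is relaxed again: reactants and products stand as optimised in the gas phase; both reaction energies are defined alike: the difference between the separate, relaxed molecules of the two sides, with the left-hand side subtracted; only the medium changes; the reaction energies stay electronic and at B3LYP-D3(BJ)/def2-SVP.

In the gas phase the 3-cyanophenyl member shows a reaction energy of -7.8 kcal/mol, the cyclopropyl member one of -4.7 kcal/mol: a difference of 3.1 kcal/mol, and the 3-cyanophenyl member lies lower.

The 3-cyanophenyl member has a reaction energy of -5.2 kcal/mol in a conductor-like polarizable continuum model of acetonitrile, the cyclopropyl member one of -2.0 kcal/mol; the difference comes to 3.2 kcal/mol, and the lower value belongs to the 3-cyanophenyl member.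

Run the cyclopropyl member's reaction forwards and the 3-cyanophenyl member's backwards, on paper: the energy of that exchange is the cyclopropyl member's reaction energy less the 3-cyanophenyl member's.

The step from the gas phase to the conductor-like model of acetonitrile changes the reaction energy of the 3-cyanophenyl member by +2.6 kcal/mol and that of the cyclopropyl member by +2.7 kcal/mol: the difference goes from +3.1 kcal/mol to +3.2 kcal/mol, a change of 0.1 kcal/mol.

The count for this class covers 196 pairs built from 106 reactions: by size, reaction energies shift by 2.7 kcal/mol in the median and differences change by 0.6 kcal/mol; eight in ten differences change by no more than 1.0 kcal/mol; a lower member is named in the gas phase in 140 pairs; in the conductor-like model of acetonitrile that member stays lower in 120, gives way in none, and the call is too close in 20; that count includes this pair.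

Looking ahead to the next pair of this class, the difference in the gas phase serves as the estimate in the conductor-like model of acetonitrile, to within 1.0 kcal/mol eight times out of ten; of the 140 ranked pairs the ranking survives in 120; single reaction energies are shifted at least twice as much, 2.7 kcal/mol against 0.6 kcal/mol in the median; whether the continuum model is right in itself, these counts do not say.

The rule, applied to this pair, misses by 0.1 kcal/mol, within the 1.0 kcal/mol allowed; the 3-cyanophenyl member stays the lower member, in the gas phase and in the conductor-like model of acetonitrile.

How often such an estimate holds was counted on some computed cases of the class; for further cases it may hold less often.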